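The nitrogen partner, `CC(=O)[N-:2]/[N+:1](C)=[N:5]/C(F)(F)F`, is a chain of three nitrogens, and each one carries a different group. N2 has an acetyl group and a formal minus charge, N1 in the middle has a methyl group and a formal plus charge, and N5 has a trifluoromethyl group and a double bond to N1. The other partner, `CC(=O)[C:3]#[CH:9]`, is a small alkyne. C3 carries an acetyl group, C9 at the end carries a hydrogen, and a triple bond joins the two carbons.

So the two ends of the nitrogen chain differ, and the two ends of the alkyne differ as well. That leaves a practical question for anyone drawing the product: which nitrogen ends up on which carbon? The reaction as drawn settles it: `CC(=O)[N-:2]/[N+:1](C)=[N:5]/C(F)(F)F.CC(=O)[C:3]#[CH:9]>>CC(=O)[N:2]1[N:1](C)[N:5](C(F)(F)F)[C:3](C(C)=O)=[CH:9]1`.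

Follow the labels. N5-C3 forms and N2-C9 forms, so three nitrogens and two carbons close up into a ring of five atoms in the product. In that ring the nitrogen with the trifluoromethyl group stands next to the carbon with the acetyl group, and the nitrogen with the acetyl group stands next to the carbon with the hydrogen. N1 stays between N2 and N5 and keeps its methyl group. N5-N1 drops to a single bond. Count the bonds at C9: in the alkyne it has the triple bond and its hydrogen, and in the product it keeps the hydrogen, has a double bond to C3 and has a new bond to N2. The product as drawn has no formal charges, and each of its three nitrogens has three single bonds. All of this is one step, with no intermediate drawn between the two sides. The reacting atoms N2, N1, N5, C3 and C9 form a ring of five atoms at the saddle point. What does it cost to get there?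

Each number in a solvent rests on single points at the gas-phase geometries, in electronic energy at B3LYP-D3(BJ)/def2-SVP, and is set against the gas phase; the barrier is counted from the complex of the two partners; up to 0.5 kcal/mol counts as about the same. For the addition of `[CH:9]#[C:3]C(C)=O` to `CC(=O)[N-:2]/[N+:1](C)=[N:5]/C(F)(F)F`, the calculation finds a barrier of 13.8 kcal/mol in the gas phase. In acetonitrile the conductor-like model lowers the barrier by 2.2 kcal/mol and SMD lowers it by 2.9 kcal/mol. In toluene the conductor-like model lowers the barrier by 1.1 kcal/mol and SMD lowers it by 1.9 kcal/mol. Of the two solvents in the conductor-like model, acetonitrile gives the lower barrier, by 1.1 kcal/mol. The charges are IAO charges. The labelled atoms are the three chain nitrogens N2, N1 and N5 and the two alkyne carbons C3 and C9; at them N5-C3 and N2-C9 form, N5-N1 drops to a single bond and C3-C9 goes from a triple bond to a double bond. The labelled atoms bear 0.22 e less charge, whatever its sign, at the transition state than at the reactant end of the path. Take 100 steps computed alike whose labelled atoms bear over 0.10 e less charge, signs aside, at the transition state: acetonitrile in the conductor-like model lowers the barrier in 31 of them, leaves it about the same in 36 and raises it in 33; this step is among the 31 with the lower barrier; in SMD acetonitrile lowers this step's barrier.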